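Both reactions start from the same alkene and a dipole that ends in sulfur. The hydrogen member is drawn as `[CH:6]#[N+:7][S-:8].C[C:4](C)=[CH:1]CC#N>>C[C:4]1(C)[S:8][N:7]=[CH:6][C@H:1]1CC#N`, and the difluoromethyl member as `FC(F)[C:6]#[N+:7][S-:8].C[C:4](C)=[CH:1]CC#N>>C[C:4]1(C)[S:8][N:7]=[C:6](C(F)F)[C@H:1]1CC#N`. One group differs, and it sits on C6, an atom that gains a bond: hydrogen in the one member, difluoromethyl in the other. C6 is joined to N7, and N7 to S8. On the alkene, C1 carries the cyanomethyl arm and C4 carries two methyl groups. C6-C1 forms and S8-C4 forms, so a ring closes through C6, N7, S8, C4 and C1. C1-C4 drops to a single bond, and C6-N7 drops from a triple to a double bond.

What should the new group do to the barrier? The forecaster reasoned that the alkene would supply the filled orbital and the dipole the empty one. It expected the difluoromethyl group to pull density off the dipole and to lower that empty orbital. That should tighten the interaction and bring the barrier down. The group would also stand close to the cyanomethyl arm, but the forecaster expected that penalty to be the smaller effect. The forecaster concluded that the difluoromethyl member would have the lower barrier, and it guessed a size for the gap.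

Barriers are counted from the separated molecules; unless something else is named they are given in electronic energy, in the gas phase, at ωB97M-V/def2-TZVP//B3LYP-D3(BJ)/def2-SVP. The blind forecast that the difluoromethyl member would have the lower barrier holds: the barrier in electronic energy above the separated molecules at ωB97M-V/def2-TZVP//B3LYP-D3(BJ)/def2-SVP in the gas phase for the difluoromethyl member, 6.9 kcal/mol, is lower than that for the hydrogen member, 9.8 kcal/mol. Now the size of the gap: the blind forecast of 2.0 kcal/mol for the gap by which the difluoromethyl member would lie below the other, both barriers taken in electronic energy above the separated molecules at ωB97M-V/def2-TZVP//B3LYP-D3(BJ)/def2-SVP in the gas phase, came out 0.9 kcal/mol too small, which counts as a hit. In the calculation, the barrier in electronic energy above the separated molecules at ωB97M-V/def2-TZVP//B3LYP-D3(BJ)/def2-SVP in the gas phase of the difluoromethyl member lies 2.9 kcal/mol below that of the hydrogen member.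

What do the two transition states look like? The group stands on C6. The bond to ask about is C6-C1, and then S8-C4, the other new bond. By bond order is meant the Wiberg bond order in the IAO basis, at B3LYP-D3(BJ)/def2-SVP. The two members are about the same in the mean share of their change in bond order that the two forming bonds have made, the share of its change in bond order that C6-C1 has made, the share of its change in bond order that S8-C4 has made and the synchronicity, all at the transition state. Along the path, the transition state is early in both members.

Where does each step end? Both products carry the same ring, and they differ in the group on C6. The reaction energy in electronic energy between the separate, relaxed molecules of the two sides at ωB97M-V/def2-TZVP//B3LYP-D3(BJ)/def2-SVP in the gas phase for the hydrogen member, -51.8 kcal/mol, is higher than that for the difluoromethyl member, -60.6 kcal/mol.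

A final question: what do the two barriers look like at the level used for the geometries? The barrier in electronic energy above the separated molecules at B3LYP-D3(BJ)/def2-SVP in the gas phase for the difluoromethyl member, 0.2 kcal/mol, is lower than that for the hydrogen member, 4.8 kcal/mol.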